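`O=C(C(F)(F)F)[C@@H:8]1[CH2:10][C@@H:1]2[CH:2]=[CH:4][C@H:5]1[CH:9]=[CH:7]2>>O=C(C(F)(F)F)[CH:8]=[CH2:10].[cH:1]1[cH:2][cH:4][cH:5][cH:9][cH:7]1`

`COC[C@H:8]1[CH2:10][C@H:1]2[CH:2]=[CH:4][C@@H:5]1[CH:9]=[CH:7]2>>COC[CH:8]=[CH2:10].[cH:1]1[cH:2][cH:4][cH:5][cH:9][cH:7]1`

Read from left to right, both reactions drawn here are of one class: each is a retro-Diels-Alder loss of an alkene from a bicyclooctadiene to an arene.

What stays the same in both reactions is the skeleton of the reactant, a bicyclooctadiene with three bridges between the bridgehead carbons C1 and C5. Two of these bridges are unsaturated: C2 and C4 make up one, C7 and C9 the other, each drawn with a carbon-carbon double bond. The third bridge is saturated and consists of the methylene carbon C10 and the ring carbon C8, which bears one hydrogen and one substituent. Read from reactant to products, the bonds C1-C10 and C5-C8 break in both members, and no bond is drawn between atoms that were apart. C8-C10 rises to a double bond, and the six carbons C1, C2, C4, C5, C9 and C7 remain as the ring of benzene, the product common to both. The one group that is changed is the substituent on C8, an atom that loses a bond in the reaction. The trifluoroacetyl member has there a carbonyl carbon carrying a trifluoromethyl group; the methoxymethyl member has a methylene carbon carrying a methoxy oxygen. That group stays on C8 in the second product, an alkene with C10 as its methylene end: trifluoromethyl vinyl ketone in the trifluoroacetyl member, allyl methyl ether in the methoxymethyl member.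

Electronic energy and the gas phase apply to every barrier here; the energies at both levels rest on the geometries optimised at B3LYP-D3(BJ)/def2-SVP; gaps of 1.0 kcal/mol or less are left uncalled; for either member a barrier is the height above the reactant at its lowest located minimum.

The trifluoroacetyl member comes to a barrier of 23.4 kcal/mol at M06-2X/def2-TZVP, the methoxymethyl member to one of 33.4 kcal/mol: the two lie 10.0 kcal/mol apart, and the trifluoroacetyl member has the lower barrier.

The barriers at ωB97M-V/def2-TZVP are 26.8 kcal/mol for the trifluoroacetyl member and 36.7 kcal/mol for the methoxymethyl member: the trifluoroacetyl member has the lower barrier, by 9.9 kcal/mol.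

The trifluoroacetyl member's barrier moves by +3.4 kcal/mol from M06-2X/def2-TZVP to ωB97M-V/def2-TZVP, the methoxymethyl member's by +3.3 kcal/mol; with its sign, as the methoxymethyl member's barrier less the trifluoroacetyl member's, the gap reads +10.0 kcal/mol and then +9.9 kcal/mol: a move of 0.1 kcal/mol.

Over 86 counted pairs, made of 83 reactions of this class, the same change of level moves a barrier by 3.2 kcal/mol in the median and a pair's gap by 0.1 kcal/mol, sizes without sign; eight of ten gaps move by 0.3 kcal/mol or less; the order that is called at M06-2X/def2-TZVP, in 38 pairs, stands at ωB97M-V/def2-TZVP in 35, is turned round in none and is too close to call in 3; the count takes in this pair too.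

Turning to a further pair of the class, the gap at M06-2X/def2-TZVP stands for the gap at ωB97M-V/def2-TZVP, give or take 0.3 kcal/mol in eight cases of ten; a barrier by itself moves by 3.2 kcal/mol in the median, at least twice as far as a gap (0.1 kcal/mol); these numbers are on the change of level alone, not on how true either level is.

This pair's gap moves by 0.1 kcal/mol, within the allowance of 0.3 kcal/mol; the order of the two holds, with the trifluoroacetyl member the lower at M06-2X/def2-TZVP as at ωB97M-V/def2-TZVP.

How often such an estimate holds was counted on some computed cases of the class; for further cases it may hold less often.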